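Bonds to keep track of in `C[C:4]1=[CH:8][CH:1]=[C:5](c2ncco2)[CH2:9][S:6](=O)(=O)[CH2:2]1>>C[C:4](/[CH:8]=[CH:1]\[C:5](c1ncco1)=[CH2:9])=[CH2:2].O=[S:6]=O`: C9-S6 and C2-S6 break, and no pair of atoms that stands apart on the left is joined by a new bond on the right. The step drawn here, read from left to right, is a cheletropic loss of sulfur dioxide from a 2,7-dihydrothiepine 1,1-dioxide to a hexa-1,3,5-triene whose middle double bond is cis along the chain.

Left side, one molecule: a seven-membered ring of six carbons and S6. S6 carries two oxygens, each drawn with a double bond, and its ring neighbours are C9 and C2, both methylene carbons with two hydrogens each. Going round from C2, the ring reads C4, C8, C1, C5, C9, then back to S6. C4 bears a methyl group. C5 bears an oxazole ring, joined through the carbon that lies between its nitrogen and its oxygen. C8 and C1 hold one hydrogen each. Note for the drawing: C8-C4 and C5-C1 are double on the left, and each drops to a single bond on the right. C1-C8 is single on the left and rises to a double bond. C9-C5 rises to a double bond, and C4-C2 does too.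

Right side, two molecules. One is the open chain of six carbons, with C2 and C9 as its methylene ends and C1-C8 as its middle double bond. The other is sulfur dioxide: S6 and its two oxygens, with no carbon neighbour.

One set of geometries, optimised at B3LYP-D3(BJ)/def2-SVP, serves both levels; reaction energies are differences between the separate, relaxed molecules of the two sides; the comparison is of electronic energies in the gas phase. At B3LYP-D3(BJ)/def2-SVP this step's reaction energy is 22.3 kcal/mol; at ωB97M-V/def2-TZVP it is 27.9 kcal/mol, a shift of +5.6 kcal/mol. For this class (137 counted steps), the same change of level shifts the reaction energy by +7.2 kcal/mol in the median, by +5.3 kcal/mol to +8.6 kcal/mol in eight of ten; this step is among those counted and lies inside that span. For a further step in this class, the class's rule gives that step's reaction energy at ωB97M-V/def2-TZVP as the one at B3LYP-D3(BJ)/def2-SVP plus 7.2 kcal/mol, allowing 1.9 kcal/mol, as far as that span reaches from the median; the margin is on the shift between the two levels alone, not on how accurate either level is. This step by the rule: 22.3 kcal/mol plus 7.2 kcal/mol comes to 29.5 kcal/mol; the value computed at ωB97M-V/def2-TZVP is 27.9 kcal/mol, a gap of 1.6 kcal/mol, inside the margin.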